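A: Start with the groups around the reacting atoms. In `CCOC(=O)[CH2:7][C:3](=O)[N:4]=[N+:1]=[N-:5]`, C3 is a carbonyl carbon bonded to three partners: its oxygen, the methylene carbon C7 and the azide chain through N4. The chain runs from N4 to N1, which has the formal positive charge, and ends at N5, which has the formal negative charge. C7 has two hydrogens and is also bonded to the carbonyl carbon of the ethyl ester group.

B: And what has to change to reach the products?

A: C7-C3 breaks and C7-N4 forms, so the methylene carbon moves from carbon to nitrogen. N4-N1 breaks in the same step, and N1 and N5 leave as `N#N`. C3-N4 rises to a double bond, which gives `CCOC(=O)CN=C=O`. The ester group is drawn the same on both sides.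

B: Where do the geometries come from?

A: The saddle point and the minima on both sides were optimised at B3LYP-D3(BJ)/def2-SVP in gas phase. Every other level is a single point on those geometries.

B: Then some questions stay open. What does the dispersion term do to the barrier? What does each change of basis set do? How high is the barrier at each level? And how far does the reaction energy differ from level to level?

A: For all of these, the level is B3LYP-D3(BJ)/def2-SVP in the gas phase and the energies are given in electronic energy, unless something else is named; a barrier is counted from the reactant at its lowest located minimum.

B: Take the shifts ahead of the barriers, beginning with the level that differs in the dispersion term alone.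

A: At B3LYP-D3(BJ)/def2-SVP, in electronic energy, the D3(BJ) dispersion term moves the barrier, counted from the reactant at its lowest located minimum, by 0.1 kcal/mol, which counts as about the same.

B: Now the two levels with another basis set.

A: For the first of them, in electronic energy in the gas phase, the change from B3LYP-D3(BJ)/def2-SVP to B3LYP-D3(BJ)/6-31G(d)//B3LYP-D3(BJ)/def2-SVP lowers the barrier, counted from the reactant at its lowest located minimum, by 4.9 kcal/mol. For the second, in electronic energy in the gas phase, the change from B3LYP-D3(BJ)/def2-SVP to B3LYP-D3(BJ)/def2-TZVP//B3LYP-D3(BJ)/def2-SVP lowers the barrier, counted from the reactant at its lowest located minimum, by 6.0 kcal/mol.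

B: What are the barriers themselves, then?

A: Level by level, the barrier in electronic energy above the reactant at its lowest located minimum in the gas phase, always with the saddle point and the minima on both sides as optimised at B3LYP-D3(BJ)/def2-SVP, comes to 37.1 kcal/mol at B3LYP-D3(BJ)/def2-SVP, 37.0 kcal/mol at B3LYP/def2-SVP, 32.2 kcal/mol at B3LYP-D3(BJ)/6-31G(d) and 31.2 kcal/mol at B3LYP-D3(BJ)/def2-TZVP.

B: Now the two sides as separate molecules. What reaction energy belongs to the level of the geometries?

A: The calculation gives a -45.1 kcal/mol reaction energy in electronic energy between the separate, relaxed molecules of the two sides at B3LYP-D3(BJ)/def2-SVP in the gas phase.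

B: And with the dispersion term taken away?

A: Next stands a -47.9 kcal/mol reaction energy in electronic energy between the separate, relaxed molecules of the two sides at B3LYP/def2-SVP//B3LYP-D3(BJ)/def2-SVP in the gas phase.

B: What about the two levels with another basis set?

A: The first of them brings a -46.1 kcal/mol reaction energy in electronic energy between the separate, relaxed molecules of the two sides at B3LYP-D3(BJ)/6-31G(d)//B3LYP-D3(BJ)/def2-SVP in the gas phase. For the second, the figure is a -49.7 kcal/mol reaction energy in electronic energy between the separate, relaxed molecules of the two sides at B3LYP-D3(BJ)/def2-TZVP//B3LYP-D3(BJ)/def2-SVP in the gas phase.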